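Student: What happens to the barrier of this fragmentation when the methyl group on the amide nitrogen is exchanged for a 1-aminoethyl group?

Look at the structures as drawn. The methyl member is `C=[CH:3][C:1](=O)[NH:4]C`, and the step is `C=[CH:3][C:1](=O)[NH:4]C>>C[N:4]=[C:1]=O.C=[CH2:3]`. C1 is the carbonyl carbon; it carries the oxygen, the vinyl carbon C3 and the nitrogen N4. N4 carries H4 and the group that varies. Between reactant and products C3-H4 forms, N4-H4 breaks and C1-C3 breaks, and the four reacting atoms make up a ring of four at the transition state. The products are `CN=C=O` and `C=C`. The other member, `C=[CH:3][C:1](=O)[NH:4]C(C)N`, has a 1-aminoethyl group on N4 in place of methyl, and everything else is the same. The change sits directly on an atom that gives up a bond, next to C1, and further off from C3.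

What would one expect from the structures alone? The forecaster reasoned that the barrier of such a four-membered arrangement should depend on the ring itself, so that a group on the nitrogen would shift it only slightly. The forecaster thought that the secondary carbon would donate to N4 better than methyl and would help N4 give up its hydrogen. The forecaster argued that the amino group on that carbon would pull the opposite way, and that its effect would be damped by distance. The forecaster concluded that these influences would mostly cancel, and it expected a slight advantage for the 1-aminoethyl member.

Now the energies. A word on convention: energies are given in electronic energy at B3LYP-D3/TZVP in the gas phase, unless something else is named, and a barrier is counted from the reactant as the data set optimised it on its own. The energies are the RGD1 data set's own, at B3LYP-D3/TZVP; the set assigned each saddle point to its reaction with a trained classifier and reports no path followed from any of them at a DFT level; bond orders and charges are ours, at B3LYP-D3(BJ)/def2-SVP on the data set's geometries. The calculation gives this comparison of the two members: the barrier in electronic energy at B3LYP-D3/TZVP in the gas phase (above the reactant as the data set optimised it on its own) of the 1-aminoethyl member lies 1.3 kcal/mol above that of the methyl member. On which member has the advantage: the blind forecast that the 1-aminoethyl member would have the lower barrier does not hold: the barrier in electronic energy at B3LYP-D3/TZVP in the gas phase (above the reactant as the data set optimised it on its own) for the 1-aminoethyl member, 79.1 kcal/mol, is higher than that for the methyl member, 77.8 kcal/mol. On the size of the gap: the blind forecast of 1.5 kcal/mol for the gap by which the 1-aminoethyl member would lie below the other, both barriers taken in electronic energy at B3LYP-D3/TZVP in the gas phase (above the reactant as the data set optimised it on its own), came out 2.8 kcal/mol too large.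

Next, each transition state. For what comes now, by bond order is meant the Wiberg bond order in the IAO basis, by charge the IAO charge, at B3LYP-D3(BJ)/def2-SVP on the data set's geometries. The varied group stands on N4. The bond to ask about is N4-H4, set against C1-C3. The calculation finds that at the transition state of the methyl member, C1-C3 is less advanced than N4-H4, and that at the transition state of the 1-aminoethyl member, C1-C3 is less advanced than N4-H4. On the position of the saddle point, the transition state is central in both members. Then the atom that bears the group: the charge on N4 at the transition state of the methyl member, -0.42 e, is more positive than that at the transition state of the 1-aminoethyl member, -0.45 e. For the remaining quantities, the two members are about the same in the share of its change in bond order that C3-H4 has made, the share of its change in bond order that N4-H4 has made, the share of its change in bond order that C1-C3 has made, the charge on H4, the charge on C1 and the charge on C3, all at the transition state. Finally the two product sides, where the calculation finds that the reaction energy in electronic energy at B3LYP-D3/TZVP in the gas phase (between the molecules of the two sides, each as the data set optimised it on its own) for the methyl member, 17.5 kcal/mol, and that for the 1-aminoethyl member, 18.1 kcal/mol, are about the same.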